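The forecaster could see the structures, the bonds that change, the level, the medium and the question asked. It could see no number of the calculation: no energy, no length, no bond order and no charge.

The step as drawn is `[CH:4]#[N+:7][NH-:2].C1C[CH:8]=[C:1](C2OCCO2)C1>>C1C[C@H:8]2[CH:4]=[N:7][NH:2][C@@:1]2(C2OCCO2)C1`. As drawn, from left to right, this step is a 1,3-dipolar cycloaddition of a nitrile imine to an alkene. Partner A is `[CH:4]#[N+:7][NH-:2]`, which bears N2, C4 and N7, and partner B is `[CH:8]1=[C:1](C2OCCO2)CCC1`, which bears C1 and C8. Partner A is a chain of three heavy atoms, with C4 triply bonded to N7, a formal positive charge on N7 and a formal negative charge on N2. Partner B is a ring of five carbons holding the double bond C8-C1. C1 bears a dioxolane ring and C8 bears a hydrogen. Two bonds form, C4-C8 and N2-C1, and a new ring of five atoms closes through C4, N7, N2, C1 and C8. C8-C1 drops to a single bond, and C4-N7 is drawn as a double bond in the product. The new ring shares C8-C1 with the original carbocycle, and C1 is bonded to four heavy atoms in the product.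

From these structures alone, the forecaster reasoned toward a barrier, two distances and the look of the transition state. The forecaster reasoned that a trisubstituted double bond lacking electron-withdrawing activation would not add easily. It reasoned that joining two molecules in one structure should carry a cost in free energy, though part of that cost should already be paid in the complex of the partners. The forecaster expected the dioxolane ring on C1 to push the barrier up further. For the distances, the forecaster expected the new bond at C8 to be the shorter of the two at the transition state. It thought the substituted carbon C1 would keep N2 at the greater distance. The forecaster pictured both forming bonds as partly developed at that point. The forecaster concluded that the transition state would be central.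

The calculation now takes over, with the energies first. Unless the sentence names something else, read every energy as free energy (harmonic, 1 M) at ωB97M-V/def2-TZVP on geometries from B3LYP-D3(BJ)/def2-SVP in the gas phase and every barrier as measured from the complex of the two partners. Among the frontier orbitals, the gap from the HOMO of partner B to the LUMO of partner A at B3LYP-D3(BJ)/def2-SVP, 5.9 eV, is smaller than the gap from the HOMO of partner A to the LUMO of partner B at B3LYP-D3(BJ)/def2-SVP, 6.9 eV. The energy of the saddle point can be divided into what it costs to deform each partner and what the deformed partners regain from each other. The 10.9 kcal/mol of electronic energy to distort partner A, the 5.4 kcal/mol of electronic energy to distort partner B and the electronic interaction energy of -13.7 kcal/mol between them add up to the barrier of 2.6 kcal/mol in electronic energy above the separated molecules at B3LYP-D3(BJ)/def2-SVP in the gas phase. The climb that the first question concerned comes to a 15.5 kcal/mol barrier in free energy (harmonic, 1 M) above the complex of the two partners at ωB97M-V/def2-TZVP//B3LYP-D3(BJ)/def2-SVP in the gas phase. The blind forecast of 24.0 kcal/mol for the barrier in free energy (harmonic, 1 M) above the complex of the two partners at ωB97M-V/def2-TZVP//B3LYP-D3(BJ)/def2-SVP in the gas phase came out 8.5 kcal/mol too high. The path has a single stage, ending in a reaction energy of -56.7 kcal/mol in free energy (harmonic, 1 M) between the minima at the two ends of the path at ωB97M-V/def2-TZVP//B3LYP-D3(BJ)/def2-SVP in the gas phase.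

Geometry comes next, beginning with the carbon-carbon contact. The optimised saddle point has a C4-C8 distance of 2.31 Å at the transition state. The forecast of 2.20 Å for C4-C8 came out 0.11 Å too short, which counts as a hit. For the contact between nitrogen and carbon, the same structure has an N2-C1 distance of 2.44 Å. The forecast of 2.45 Å for N2-C1 came out 0.01 Å too long, which counts as a hit. The new ring closes with a C4-C8 distance of 1.51 Å at the product end of the path and an N2-C1 distance of 1.48 Å.

What remains is the electronic state of the saddle point. Charges are IAO charges and bond orders are Wiberg bond orders in the IAO basis, at B3LYP-D3(BJ)/def2-SVP. One terminus of partner A moves from a charge of -0.25 e on C4 at the reactant end of the path to a charge of -0.14 e on C4 at the transition state. The other terminus moves from a charge of -0.40 e on N2 at the reactant end of the path to a charge of -0.37 e on N2 at the transition state. For the two new bonds, the saddle point shows a C4-C8 bond order of 0.26 and an N2-C1 bond order of 0.20. The bonds of the two partners show a C4-N7 bond order of 2.15, a C8-C1 bond order of 1.60 and an N7-N2 bond order of 1.47. Position along the path can be read from the new bonds. On average the two forming bonds stand at 23% of their change in bond order. The blind forecast that the transition state would be central does not hold: the transition state is early.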